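I put myself in the forecaster's seat, with nothing but the drawings. The forecaster thought at once of a four-electron ring closure of a conjugated chain. I check that against the drawing. The open chain is `[H]/[N:5]=[C:1](C)/[C:4](O)=[CH:3]\N`. N5 is doubly bonded to C1, C1 is joined to C4, and C4 is doubly bonded to C3. C1 bears a methyl group, C4 a hydroxy group, C3 an amino group. The closed form is `C[C:1]1=[C:4](O)[CH:3](N)[NH:5]1`. In it N5 is tied to C3, so a ring of four atoms stands there. C3-N5 forms. C4-C3 drops to a single bond. C4-C1 rises to a double bond. C1-N5 drops to a single bond. That is all the drawing asks for.

Now the reasoning about the cost. The forecaster reasoned that a delocalised open chain would be given up for a small ring, and that the step should therefore run uphill. The forecaster argued that the amino group on C3 would stabilise the open chain and would make C3 a poor partner for N5. It reasoned that conjugation between the hydroxy group and the imine nitrogen would be lost on closure, but that premise is mistaken: the hydroxy group is only cross-conjugated with the imine, and it is the amino group that is conjugated with N5. The forecaster judged that the methyl group would be a spectator. The forecaster concluded that none of the groups would ease the closure, so it expected a barrier somewhat above that of the parent all-carbon closure.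

Then the geometry. The forecaster inferred from the expected uphill course that the transition state should be late. It reasoned that the two ends would already stand close, and that a carbon-nitrogen pair should sit closer than a carbon-carbon pair.

I leave the forecast there and go to the calculation. I start with the path itself: the path runs in one stage. At the saddle point the reacting atoms form a ring of four atoms. How close are the two ends there? The optimised structure has a C3-N5 distance of 2.18 Å at the transition state, against a C3-N5 distance of 1.53 Å at the product end of the path. On that distance, the blind forecast of 2.02 Å for C3-N5 at the transition state came out 0.16 Å too short.

Next I want the bonding, and a convention comes with it: the bond orders are of Wiberg's kind, in the IAO basis and the charges are IAO charges, at B3LYP-D3(BJ)/def2-SVP. The new contact appears as C3-N5 with a bond order of 0.41 at the transition state. Around the ring I find C4-C3 with a bond order of 1.12, C4-C1 with a bond order of 1.45 and C1-N5 with a bond order of 1.39. C3-N5 has covered 40% of the way to its product bond order. The blind forecast that the transition state would be late does not hold: the transition state is early.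

The energies remain. I fix the convention: energies are given in electronic energy at ωB97M-V/def2-TZVP//B3LYP-D3(BJ)/def2-SVP in the gas phase, unless something else is named, and a barrier is counted from the minimum at the reactant end of the path. The closure ends with a 23.4 kcal/mol reaction energy in electronic energy between the minima at the two ends of the path at ωB97M-V/def2-TZVP//B3LYP-D3(BJ)/def2-SVP in the gas phase. How high is the climb? The saddle point stands for a barrier of 54.0 kcal/mol in electronic energy above the minimum at the reactant end of the path at ωB97M-V/def2-TZVP//B3LYP-D3(BJ)/def2-SVP in the gas phase. As for the height, the blind forecast of 42.0 kcal/mol for the barrier in electronic energy above the minimum at the reactant end of the path at ωB97M-V/def2-TZVP//B3LYP-D3(BJ)/def2-SVP in the gas phase came out 12.0 kcal/mol too low.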